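Looking at `c1ccc(-[c:2]2[n:8][n:4][n:1](-c3ccco3)[n:7]2)cc1>>c1ccc([C:2]#[N+:7][N-:1]c2ccco2)cc1.[N:8]#[N:4]`, which bonds have to be made and broken between the labelled atoms, and how high is the barrier of this step?

The step drawn here, read from left to right, is a loss of dinitrogen from a 2,5-disubstituted tetrazole to a nitrile imine.

Two bonds break: C2-N8 and N1-N4. No new connection between atoms appears anywhere in the step. The other two bonds that change, C2-N7 and N4-N8, already exist in the reactant, and each stays in place with a new bond order.

Now let us place those bonds on the reactant. It has one five-membered ring made of one carbon and four nitrogens. Walking round the ring from C2, you meet N8, N4, N1 and N7, and then you are back at C2. C2 carries a phenyl group. N1 carries a furan ring, joined through the furan carbon next to the oxygen. N4, N7 and N8 carry no substituent. Neither the phenyl group nor the furan ring has a bond that changes in this step.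

Look at where the two breaking bonds lie. C2-N8 ties N8 to the ring carbon, and N1-N4 ties N4 to the substituted nitrogen. These are the two links that hold the neighbouring pair N4 and N8 in the ring. Once both are cut, one molecule has become two. N4-N8 rises to a triple bond, and that pair leaves as dinitrogen. The five-membered ring is gone, and what stays is an open chain of C2, N7 and N1. Its new feature is the triple bond C2-N7, with a formal positive charge on N7 and a formal negative charge on N1, which keeps the furan ring.

Barriers from the reactant at its lowest located minimum, in electronic energy, in the gas phase, on geometries optimised at B3LYP-D3(BJ)/def2-SVP.

Between M06-2X/def2-TZVP and ωB97M-V/def2-TZVP this step's barrier moves by +1.6 kcal/mol: from 40.4 kcal/mol to 42.0 kcal/mol.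

Eight of ten of the 125 steps of its class computed alike show a move between +0.7 kcal/mol and +1.9 kcal/mol, with a median of +1.2 kcal/mol: this step lies inside that span.

Add the class's median to a barrier at M06-2X/def2-TZVP: in eight of ten or more of these steps the sum lay within 0.7 kcal/mol of the barrier at ωB97M-V/def2-TZVP; on a next step of the class allow for as much.

Held against this step: the sum, 41.6 kcal/mol, lies 0.4 kcal/mol from the barrier at ωB97M-V/def2-TZVP, 42.0 kcal/mol: inside the allowance.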